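Take the reactant as drawn, `C[S@+:7]([CH2-:2])[CH2:6][CH:9](c1ccco1)c1ccco1`, and look at what sits on its reacting atoms. C9 carries H9 and two 2-furyl groups. Next to it stands C6, a methylene carbon bound to the positive sulfur S7, and S7 also carries a methyl group and the carbanionic methylene carbon C2. What has to happen? The reaction as drawn is `C[S@+:7]([CH2-:2])[CH2:6][CH:9](c1ccco1)c1ccco1>>C[S:7][CH3:2].c1coc([C:9](c2ccco2)=[CH2:6])c1`. H9-C2 forms, while H9-C9 and C6-S7 break in the same step, and C9-C6 rises to a double bond. Count C2, H9, C9, C6 and S7 and you have a ring of five atoms at the transition state.

Now the one change: `[CH2-:2][S@+:7](C)[CH2:6][CH:9](c1ccoc1)c1ccoc1` carries two 3-furyl groups on C9. The varied group stands directly on a reacting atom.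

What would you expect from the structures alone? The forecaster pictured partial negative charge on C9 and an incipient double bond to C6. It reasoned that a ring oxygen right beside the attachment carbon would pull more strongly and conjugate more effectively than an oxygen one atom further away. Both effects should favour the 2-furyl member, so its barrier was expected to lie lower. The forecaster reasoned that two rings acting at once would give a clear gap.

Unless something else is named, an energy here is an electronic energy at ωB97M-V/def2-TZVP on geometries from B3LYP-D3(BJ)/def2-SVP in the gas phase, and a barrier is counted from the reactant at its lowest located minimum. The blind forecast that the 2-furyl member would have the lower barrier holds: the barrier in electronic energy above the reactant at its lowest located minimum at ωB97M-V/def2-TZVP//B3LYP-D3(BJ)/def2-SVP in the gas phase for the 2-furyl member, 9.6 kcal/mol, is lower than that for the 3-furyl member, 14.0 kcal/mol. How far apart do the two barriers stand? The barrier in electronic energy above the reactant at its lowest located minimum at ωB97M-V/def2-TZVP//B3LYP-D3(BJ)/def2-SVP in the gas phase of the 3-furyl member lies 4.4 kcal/mol above that of the 2-furyl member. The blind forecast of 2.0 kcal/mol for the gap by which the 2-furyl member would lie below the other, both barriers taken in electronic energy above the reactant at its lowest located minimum at ωB97M-V/def2-TZVP//B3LYP-D3(BJ)/def2-SVP in the gas phase, came out 2.4 kcal/mol too small.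

Now look at each transition state. By bond order is meant the Wiberg bond order in the IAO basis, by charge the IAO charge, at B3LYP-D3(BJ)/def2-SVP. The varied group stands on C9. The bond to ask about next is H9-C9, with its partner H9-C2. At the transition state of the 2-furyl member, H9-C9 and H9-C2 are about equally far along, and H9-C9 and H9-C2 are about equally far along at the transition state of the 3-furyl member. Then C6-S7: at the transition state of the 3-furyl member, C6-S7 and H9-C2 are about equally far along. And where on the path do the two saddle points stand? The transition state is early in both members. The two members are about the same in the mean share of their change in bond order that the three forming and breaking bonds have made, the charge on H9, the charge on C6 and the charge on C2, all at the transition state.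

What charge does the sulfur carry? The charge on S7 at the transition state of the 2-furyl member, 0.57 e, is more positive than that at the transition state of the 3-furyl member, 0.53 e. How evenly do the bonds change? The synchronicity at the transition state of the 3-furyl member, 0.98, is larger than that at the transition state of the 2-furyl member, 0.90. Where does the step end? The reaction energy in electronic energy between the separate, relaxed molecules of the two sides at ωB97M-V/def2-TZVP//B3LYP-D3(BJ)/def2-SVP in the gas phase for the 2-furyl member, -35.6 kcal/mol, is lower than that for the 3-furyl member, -33.7 kcal/mol. Finally, the barrier in electronic energy above the reactant at its lowest located minimum at B3LYP-D3(BJ)/def2-SVP in the gas phase for the 3-furyl member, 7.3 kcal/mol, is higher than that for the 2-furyl member, 4.0 kcal/mol.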